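`CS[C:8](=[S:4])[O:5][CH2:3][C@H:2](C)C(C)=O`

Study notes on one step, starting from the drawing. C2 carries H2, a methyl group and an acetyl group, and it is drawn as a stereocentre. Its neighbour C3 is a methylene that links C2 to O5. O5 sits on C8, the thiocarbonyl carbon, which also bears a methylsulfanyl group and the doubly bonded S4. The labelled step is `CS[C:8](=[S:4])[O:5][CH2:3][C@H:2](C)C(C)=O>>CS[C:8]([SH:4])=[O:5].CC(=O)[C:2](C)=[CH2:3]`. As drawn, from left to right, this step is a Chugaev elimination.

One molecule stands on the left and two stand on the right. The first product keeps C8 with its methylsulfanyl group; C8 is now a carbonyl carbon with O5 as the carbonyl oxygen, and S4 is a thiol sulfur carrying the former H2. The second product is a methyl ketone with an alkene next to its carbonyl group: C2 is an alkene carbon bearing the methyl and acetyl groups, and C3 is the methylene end.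

H2-S4 is the new bond to hydrogen, and H2-C2 breaks, so H2 passes from C2 to S4. C3-O5 breaks as well. C2-C3 rises to a double bond. O5-C8 rises to a double bond. C8-S4 drops to a single bond.

The two levels differ in how the energy is computed, not in the structures: the geometries are those of B3LYP-D3(BJ)/def2-SVP; the energies are electronic, in the gas phase; a reaction energy is the difference between the separate, relaxed molecules of the two sides. This step's reaction energy reads 11.1 kcal/mol at B3LYP-D3(BJ)/def2-SVP and 8.8 kcal/mol at ωB97M-V/def2-TZVP: a shift of -2.3 kcal/mol. Over 148 counted steps of this class, the median shift is -2.2 kcal/mol, with eight of ten between -3.2 kcal/mol and -0.7 kcal/mol; this step is among those counted and lies inside that span. Given a further step of the class, take 2.2 kcal/mol off its reaction energy at B3LYP-D3(BJ)/def2-SVP to estimate the one at ωB97M-V/def2-TZVP; 1.5 kcal/mol is the margin, as far as that span reaches from the median; the margin tells how well the one level can stand in for the other in this class, not how accurate either is. For this step the rule yields 11.1 kcal/mol less 2.2 kcal/mol, that is 8.9 kcal/mol; the value computed at ωB97M-V/def2-TZVP is 8.8 kcal/mol, 0.1 kcal/mol away, inside the margin.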